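`C1CC([S@:8]([CH2:5][CH:4]=[CH2:6])=[O:9])C1>>C1CC([S:8][O:9][CH2:6][CH:4]=[CH2:5])C1`

`COC(=O)c1ccc([S@:8]([CH2:5][CH:4]=[CH2:6])=[O:9])cc1>>COC(=O)c1ccc([S:8][O:9][CH2:6][CH:4]=[CH2:5])cc1`

Read from left to right, both reactions drawn here are of one class: each is a [2,3]-sigmatropic rearrangement of an allylic sulfoxide or selenoxide (the Mislow-Evans type).

Both reactions run on the same core: an allyl chain on a sulfoxide sulfur. In the cyclobutyl member and in the 4-(methoxycarbonyl)phenyl member alike, S8 carries the oxygen O9 and the methylene carbon C5, C5 is joined to C4, and C4 is double-bonded to the terminal carbon C6. S8 is drawn with a defined configuration in both starting molecules. The bond changes are the same in both reactions: the new bond C6-O9 forms, and C5-S8 breaks. C6-C4 drops to a single bond, C4-C5 rises to a double bond, and S8-O9 drops to a single bond. At the transition state the reacting atoms form a ring of five atoms: S8, O9, C6, C4 and C5.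

The one group that is changed is the remaining substituent on sulfur, and it sits directly on S8, an atom whose bond to C5 breaks. The cyclobutyl member has a saturated ring of four carbons there, bonded to S8 through one ring carbon. The 4-(methoxycarbonyl)phenyl member has a benzene ring there, bonded to S8 through one ring carbon, with a methyl ester group on the ring carbon opposite. Each product is an allyl sulfenate ester, with the changed group still on S8 and the chain C6, C4, C5 on O9.

Gaps of 1.0 kcal/mol or less are left uncalled; each structure is optimised at B3LYP-D3(BJ)/def2-SVP, and the harmonic frequencies are computed on it at the same level; both members' barriers are counted from the reactant at its lowest located minimum; the barriers are given at B3LYP-D3(BJ)/def2-SVP, in the gas phase, all of them; the free energies are for 298.15 K, each molecule taken as an ideal gas at 1 atm.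

For the cyclobutyl member the barrier in electronic energy is 14.6 kcal/mol, for the 4-(methoxycarbonyl)phenyl member it is 10.9 kcal/mol; the gap is 3.7 kcal/mol, and the lower barrier is the 4-(methoxycarbonyl)phenyl member's.

The cyclobutyl member's barrier stands at 14.9 kcal/mol and the 4-(methoxycarbonyl)phenyl member's at 11.5 kcal/mol in free energy; between the two lies a gap of 3.4 kcal/mol, the 4-(methoxycarbonyl)phenyl member being the lower.

Going from electronic energy to free energy, the barrier of the cyclobutyl member moves by +0.3 kcal/mol, that of the 4-(methoxycarbonyl)phenyl member by +0.6 kcal/mol; taken as the 4-(methoxycarbonyl)phenyl member's barrier less the cyclobutyl member's, the gap is -3.7 kcal/mol in electronic energy and -3.4 kcal/mol in free energy, a move of 0.3 kcal/mol.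

For the 155 pairs counted in this class, which 130 reactions make up, 0.3 kcal/mol is the median size of a barrier's move and 0.4 kcal/mol that of a gap's; eight of ten gaps move by 1.0 kcal/mol or less; of the 99 pairs whose gap is called in electronic energy, the order in free energy is the same in 86, the reverse in none and too close to call in 13; this pair is one of those counted.

When a further pair of the class is taken up, take the gap in electronic energy as the estimate of the gap in free energy, usually to within 1.0 kcal/mol; a barrier's own median move, 0.3 kcal/mol, does not exceed a gap's 0.4 kcal/mol; the 1.0 kcal/mol comes from the spread of the gaps' moves and says nothing of the error of the harmonic treatment.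

The gap of this pair moves by 0.3 kcal/mol, which lies within the 1.0 kcal/mol that covers eight cases of ten; and the order stands: the lower barrier is the 4-(methoxycarbonyl)phenyl member's in electronic energy and in free energy.

How often such an estimate holds was counted on some computed cases of the class; for further cases it may hold less often.

With the geometries unchanged, a better level, ωB97M-V/def2-TZVP, gives electronic barriers of 27.8 kcal/mol for the cyclobutyl member and 23.9 kcal/mol for the 4-(methoxycarbonyl)phenyl member.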